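Bonds to make and break in `Fc1ccccc1[CH:1]=[CH2:2].C[C:9](=[O:6])[O:4][OH:3]>>Fc1ccccc1[C@H:1]1[CH2:2][O:3]1.C[C:9]([OH:6])=[O:4]`: C2-O3, C1-O3 and H3-O6 form, O3-H3 and O3-O4 break. Three others change order as drawn: C2-C1 drops to a single bond, C9-O6 drops to a single bond, O4-C9 rises to a double bond.

Now the partners, for later me. The alkene is `[CH2:2]=[CH:1]c1ccccc1F`: a benzene ring with fluorine on one carbon and the vinyl group on the neighbouring carbon. In the vinyl group C1 is the carbon attached to the ring and C2 is the methylene end. The other partner is `C[C:9](=[O:6])[O:4][OH:3]`, peracetic acid. C9 carries the methyl group, a double bond to O6 and a single bond to O4; O3-O4 is the peroxide link, and O3 bears H3. None of the drawn structures carries a formal charge.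

Track the atoms one at a time. O3 has two bonds in the acid, to O4 and H3, and two different ones in the product, to C1 and C2. O3 therefore passes from the acid to the alkene and closes a three-membered ring with C1 and C2: that ring is the epoxide `Fc1ccccc1[C@H:1]1[CH2:2][O:3]1`, with C1 drawn as a stereocentre. What about the acid's remains? O4, cut from O3, takes a double bond to C9, and O6 takes up H3. The result is `C[C:9](=[O:4])[OH:6]`, acetic acid, whose hydroxyl oxygen is O6 and whose carbonyl oxygen is O4. The oxygens have swapped roles around C9.

The calculation treats all of this as a single step with a single saddle point, and what I want from it is the height of that point.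

Each number in a solvent rests on single points at the gas-phase geometries, in electronic energy at B3LYP-D3(BJ)/def2-SVP, and is set against the gas phase; the barrier is counted from the complex of the two partners; up to 0.5 kcal/mol counts as about the same.

For this saddle point the calculation gives a barrier of 20.9 kcal/mol in the gas phase.

With the conductor-like model, acetonitrile lowers the barrier by 3.1 kcal/mol; toluene lowers it by 1.6 kcal/mol.

With SMD, acetonitrile lowers the barrier by 2.5 kcal/mol; toluene lowers it by 1.8 kcal/mol.

For acetonitrile SMD leaves the barrier 0.6 kcal/mol above the conductor-like model's, the larger of the two gaps between the models.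

Charges are IAO charges.

The named atoms are the vinyl carbons C1 and C2, the peroxide oxygens O3 and O4, the carbonyl carbon C9 with its oxygen O6, and H3 on O3; at them C2-O3, C1-O3 and H3-O6 form, O3-H3 and O3-O4 break, C2-C1 and C9-O6 drop to single bonds, and O4-C9 rises to a double bond.

At the transition state the named atoms bear about as much charge, signs aside, as at the reactant end of the path.

In every 100 steps computed alike whose named atoms bear about as much charge, signs aside, at the transition state, acetonitrile in the conductor-like model lowers the barrier in 51, raises it in 16 and leaves it about the same in 33: this step belongs to the 51 with the lower barrier; in SMD acetonitrile lowers this step's barrier.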